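`C1CC([CH2:10]/[CH:9]=[CH:1]\[CH:4]=[CH:3]/[CH:11]=[CH2:5])C1>>C1CC(/[CH:10]=[CH:9]/[CH:1]=[CH:4]\[CH:3]=[CH:11]/[CH3:5])C1`

`N#Cc1ccc([CH2:10]/[CH:9]=[CH:1]\[CH:4]=[CH:3]/[CH:11]=[CH2:5])cc1>>N#Cc1ccc(/[CH:10]=[CH:9]/[CH:1]=[CH:4]\[CH:3]=[CH:11]/[CH3:5])cc1`

Each of the two reactions drawn here, read from left to right, is a [1,7]-sigmatropic hydrogen shift.

The cyclobutyl member and the 4-cyanophenyl member share one reacting unit: an open chain of seven carbons, running C10, C9, C1, C4, C3, C11, C5, with double bonds drawn at C9-C1, C4-C3 and C11-C5. Each reactant is thus a conjugated triene. C10 is a saturated carbon that carries H10 and one other hydrogen, and C5 is the methylene end of the chain. In each reaction H10-C10 breaks and H10-C5 forms, and H10 passes from one end of the chain to the other. The double bonds shift along the same chain. C10-C9 rises to a double bond, C1-C4 rises to a double bond and C3-C11 rises to a double bond. C9-C1 drops to a single bond, C4-C3 drops to a single bond and C11-C5 drops to a single bond.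

The one group that is changed is the substituent on C10. The cyclobutyl group is a saturated ring of four carbons. The 4-cyanophenyl group is a benzene ring of six carbons with a cyano group on the carbon opposite the point of attachment. Either group stands directly on C10, the carbon at which H10-C10 breaks, and the bond that joins it to C10 neither forms nor breaks. The product of each reaction is a conjugated triene with a methyl end at C5, which carries the former H10, and with the group still on C10.

At 1.0 kcal/mol or less a gap counts as too close to call; a barrier means, for both members, the height above the reactant at its lowest located minimum; both kinds of energy rest on the geometries computed at B3LYP-D3(BJ)/def2-SVP, and the harmonic frequencies are computed there too; the barriers are given at B3LYP-D3(BJ)/def2-SVP, in the gas phase, all of them; the free energies are for 298.15 K, each molecule taken as an ideal gas at 1 atm.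

In electronic energy, the cyclobutyl member has a barrier of 20.7 kcal/mol and the 4-cyanophenyl member one of 17.9 kcal/mol: the two lie 2.8 kcal/mol apart, and the 4-cyanophenyl member has the lower barrier.

The cyclobutyl member's barrier stands at 19.9 kcal/mol and the 4-cyanophenyl member's at 17.5 kcal/mol in free energy; the gap is 2.4 kcal/mol, and the lower barrier is the 4-cyanophenyl member's.

With the change of the kind of energy the cyclobutyl member's barrier moves by -0.8 kcal/mol and the 4-cyanophenyl member's by -0.4 kcal/mol; taken as the 4-cyanophenyl member's barrier less the cyclobutyl member's, the gap is -2.8 kcal/mol in electronic energy and -2.4 kcal/mol in free energy, a move of 0.4 kcal/mol.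

Taking the counted pairs of the class together, 164 pairs of 66 reactions, the same change of the kind of energy moves a barrier by 0.7 kcal/mol in the median and a pair's gap by 0.3 kcal/mol, sizes without sign; eight of ten gaps move by 0.7 kcal/mol or less; counted over the 102 pairs whose gap is called in electronic energy: the same order in free energy in 79, the other order in none, too close to call in 23; this pair is among those counted.

For a further pair of this class, what the gap is in electronic energy serves as the estimate in free energy, and eight of ten stay within 0.7 kcal/mol of that; a single barrier is another matter: its median move, 0.7 kcal/mol, is at least twice the gap's, 0.3 kcal/mol; the 0.7 kcal/mol comes from the spread of the gaps' moves and says nothing of the error of the harmonic treatment.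

For this pair the gap's move is 0.4 kcal/mol: within the 0.7 kcal/mol that covers eight cases of ten; the pair's order holds: the 4-cyanophenyl member has the lower barrier in electronic energy and in free energy.

How often such an estimate holds was counted on some computed cases of the class; for further cases it may hold less often.

B3LYP-D3(BJ)/def2-SVP puts the electronic barriers too low: on the same geometries ωB97M-V/def2-TZVP gives 26.9 kcal/mol for the cyclobutyl member and 24.9 kcal/mol for the 4-cyanophenyl member.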